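`CC(=O)N(C)[C:3]1=[CH:5][C@@H:1]2[CH2:9][CH2:10][C@H:11]1[C:8](C#N)=[C:6]2C#N`

Two cyano groups sit on the neighbouring alkene carbons C6 and C8, and an amide nitrogen bearing a methyl group and an acetyl group sits on the alkene carbon C3, whose partner C5 bears a hydrogen. The reaction as drawn is `CC(=O)N(C)[C:3]1=[CH:5][C@@H:1]2[CH2:9][CH2:10][C@H:11]1[C:8](C#N)=[C:6]2C#N>>CC(=O)N(C)[c:3]1[cH:5][cH:1][c:6](C#N)[c:8](C#N)[cH:11]1.[CH2:9]=[CH2:10]`. The step drawn here, read from left to right, is a retro-Diels-Alder loss of an alkene from a bicyclooctadiene to an arene. The reactant has two bridgehead carbons, C1 and C11, each bearing one hydrogen, and three bridges of two carbons join them. One bridge is C5-C3, drawn as a double bond, with C5 attached to C1 and C3 attached to C11. Another is C6-C8, also drawn as a double bond, with C6 attached to C1 and C8 attached to C11. The remaining bridge is saturated: C9 and C10 are methylene carbons, with C9 attached to C1 and C10 attached to C11. Any two bridges make a six-membered ring with the bridgeheads, and the molecule contains three such rings. Two bonds break in the step, C1-C9 and C11-C10, and these are the links of the saturated bridge to the bridgeheads. C10-C9 rises to a double bond and leaves as ethene, `C=C`. C1-C5, C1-C6, C3-C11 and C11-C8 gain double-bond character, and C5-C3 and C8-C6 drop to ring bonds of the arene. Every change beyond the two breaks is a change of order between atoms already joined. What is new in `CC(=O)N(C)[c:3]1[cH:5][cH:1][c:6](C#N)[c:8](C#N)[cH:11]1` is the arene ring of C1, C5, C3, C11, C8 and C6: C1, C5 and C11 each bear a hydrogen, C3 the amide nitrogen, C6 and C8 their cyano groups. Electronic energies in the gas phase, barriers from the reactant at its lowest located minimum; both levels on geometries from B3LYP-D3(BJ)/def2-SVP. Between B3LYP-D3(BJ)/def2-SVP and B3LYP-D3(BJ)/def2-TZVP this step's barrier moves by -2.7 kcal/mol: from 32.0 kcal/mol to 29.3 kcal/mol. The class's own record, 78 steps computed alike: a median move of -2.5 kcal/mol, eight of ten from -2.8 kcal/mol to -2.1 kcal/mol: this step lies inside that span. Add the class's median to a barrier at B3LYP-D3(BJ)/def2-SVP: in eight of ten or more of these steps the sum lay within 0.4 kcal/mol of the barrier at B3LYP-D3(BJ)/def2-TZVP; on a next step of the class allow for as much. Tried on this step: 29.5 kcal/mol expected, 29.3 kcal/mol found at B3LYP-D3(BJ)/def2-TZVP: off by 0.2 kcal/mol, inside the allowance. This step's barrier is better taken from ωB97M-V/def2-TZVP, which on the same geometries gives 37.9 kcal/mol.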